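`[H]/N=[CH:7]/[C:8](=C)[NH:9][CH:6]=O`

The ring of atoms in which the bonds change has four members at the saddle point, C6, C7, C8 and N9, in the reaction `[H]/N=[CH:7]/[C:8](=C)[NH:9][CH:6]=O>>[H]/N=[CH:7]/[CH:6]=O.C=[C:8]=[NH:9]`. In this step a carbon-carbon bond forms, a carbon-carbon bond breaks, a carbon-nitrogen bond breaks and a carbon-nitrogen single bond becomes a double bond; the steps of its class, steps that start from one molecule, taken from two public data sets and computed anew, all share this pattern of bonds between the same elements. For the class it counts which bonds change and which of them share an atom, nothing else in the molecule; no member has more than 10 non-hydrogen atoms.

A synthetic chemist reads the starting material, `[H]/N=[CH:7]/[C:8](=C)[NH:9][CH:6]=O`, as an open-chain formamide whose nitrogen sits on a vinyl carbon. N9 carries one hydrogen and has single bonds to the formyl carbon C6 and to C8. C6 bears one hydrogen and a double-bonded oxygen. C8 has no hydrogen: it carries a terminal methylene group through a double bond and has a single bond to C7. C7 is an imine carbon with one hydrogen, and its imine nitrogen bears one hydrogen as well. One molecule gives two. N9-C6 and C8-C7 break, C6-C7 forms, and N9-C8 rises to a double bond. The new bond gives `[H]/N=[CH:7]/[CH:6]=O`, in which C6 is an aldehyde carbon attached directly to the imine carbon C7. The other product, `C=[C:8]=[NH:9]`, is a ketenimine: C8 now bears two double bonds, one to the methylene carbon and one to N9.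

One level throughout, B3LYP-D3(BJ)/def2-SVP, gas phase, geometries and harmonic frequencies included; in this class one molecule passes through the saddle point; each barrier is taken from the minimum at the reactant end of the path. Vibrations keep half a quantum each even at absolute zero: the zero-point energy; its change on the way to the saddle point goes into the barrier. This step's barrier goes from 98.8 kcal/mol in electronic energy to 94.5 kcal/mol with zero-point energy: by -4.3 kcal/mol. Counted over 151 of the class's steps, the correction has a median of -3.2 kcal/mol; the middle four fifths reach from -4.2 kcal/mol to -2.4 kcal/mol; the step told here lies under that range. With 3.2 kcal/mol taken off, the electronic barrier met the barrier with zero-point energy within 1.0 kcal/mol in at least four of five counted steps; the same serves for a further step of the class. Here: 95.6 kcal/mol with the median correction, 94.5 kcal/mol by the calculation: 1.1 kcal/mol apart, outside the margin.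

How often such an estimate holds was counted on some computed cases of the class; for further cases it may hold less often.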